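Student: When the propynyl anion meets this furyl vinyl ketone, what happens along the way to the alkoxide, and how high is the hill?

Tutor: Let us begin with what the drawings show. One partner is `CC#[C-:9]`. Its reacting atom C9 is the end carbon of a triple bond and carries the formal negative charge; the other alkyne carbon holds a methyl group. The second partner is `C=C[C:3](c1ccco1)=[O:8]`. Here C3 is the carbonyl carbon, doubly bonded to O8. C3 has two further neighbours, a vinyl group on one side and a furan ring on the other, attached through the ring carbon next to the ring oxygen.

Now look at the product, `C=C[C@@:3](c1ccco1)([C:9]#CC)[O-:8]`. C3 has four single bonds there: to the vinyl group, to the furan ring, to O8 and to C9. The triple bond with its methyl end is still in place, and so is the vinyl double bond. The formal negative charge now stands on O8. So the bookkeeping is short. C9-C3 forms. C3-O8 drops to a single bond. With four different groups on it, C3 has become a stereocentre.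

That leaves questions the drawings cannot answer. How far apart are C9 and C3 at the start of the stretch in which the bonds change, and at its end? Where in that stretch does the transition state lie? How high is the barrier? Does the path pause anywhere between the two ends?

Two conventions are needed for the walk. On energies, barriers are counted from the complex of the two partners; the geometries were optimised in that medium too; unless something else is named they are given in electronic energy, in a conductor-like polarizable continuum model of dimethyl sulfoxide, at B3LYP-D3(BJ)/ma-def2-SVP (with p functions on hydrogen). On bonding, the bond orders are of Wiberg's kind, in the IAO basis and the charges are IAO charges.

Start at the reactant end and keep your eye on the gap between the anionic carbon and the carbonyl carbon. In the calculation, 1% into the stretch of the path in which the bonds change, the electronic energy at B3LYP-D3(BJ)/ma-def2-SVP (with p functions on hydrogen) in a conductor-like polarizable continuum model of dimethyl sulfoxide stands at 3.3 kcal/mol above the complex of the two partners; C9-C3 is 2.89 Å long (bond order 0.05).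

The next thing to ask about is the top of the hill. On its position, the transition state lies at 50% of the stretch of the path in which the bonds change. At that very place, 50% into the stretch of the path in which the bonds change, the electronic energy at B3LYP-D3(BJ)/ma-def2-SVP (with p functions on hydrogen) in a conductor-like polarizable continuum model of dimethyl sulfoxide stands at 6.0 kcal/mol above the complex of the two partners; C9-C3 is 2.29 Å long (bond order 0.29). Going by the bonds, judged by how far the bond changes have come, the transition state is early. For the new bond itself, C9-C3 is half changed at 66% of the stretch of the path in which the bonds change.

As for the height, the path's own level gives a 6.0 kcal/mol barrier in electronic energy above the complex of the two partners at B3LYP-D3(BJ)/ma-def2-SVP (with p functions on hydrogen) in a conductor-like polarizable continuum model of dimethyl sulfoxide. A single-point energy on the same geometries yields a 7.2 kcal/mol barrier in electronic energy above the complex of the two partners at ωB97M-V/def2-TZVP//B3LYP-D3(BJ)/ma-def2-SVP (with p functions on hydrogen) in a conductor-like polarizable continuum model of dimethyl sulfoxide.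

You also asked, in effect, whether there is a resting place on the way. On that, the path runs in one stage.

Finally, go to the product end and look again at the same pair of atoms, now with the alkynyl group close to the carbon that carries the vinyl group, the furan ring and O8. Computed there, 97% into the stretch of the path in which the bonds change, the electronic energy at B3LYP-D3(BJ)/ma-def2-SVP (with p functions on hydrogen) in a conductor-like polarizable continuum model of dimethyl sulfoxide stands at 7.4 kcal/mol below the complex of the two partners; C9-C3 is 1.61 Å long (bond order 0.88).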